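Which bonds have to be made and broken in `C/[N+:5]([O-:6])=[CH:7]/C1CC1.NC(=O)[CH:1]=[CH2:3]>>C[N:5]1[O:6][C@H:1](C(N)=O)[CH2:3][C@@H:7]1C1CC1`?

As drawn, from left to right, this step is a 1,3-dipolar cycloaddition of a nitrone to an alkene.

Two bonds form, C7-C3 and O6-C1. C7-N5 drops to a single bond, and C3-C1 drops to a single bond as well.

What are the two molecules? The nitrone `C/[N+:5]([O-:6])=[CH:7]/C1CC1` carries a formal positive charge on N5 and a formal negative charge on O6, and N5 bears a methyl group. C7, double-bonded to N5, bears one hydrogen and a cyclopropyl group. The alkene `NC(=O)[CH:1]=[CH2:3]` has a carbamoyl group and one hydrogen on C1, and C3 is a methylene end.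

What is new in the product `C[N:5]1[O:6][C@H:1](C(N)=O)[CH2:3][C@@H:7]1C1CC1`? A five-membered ring closes through N5, O6, C1, C3 and C7, and the formal charges are gone. C1 is now a stereocentre bearing the carbamoyl group and O6, and C7 is a stereocentre bearing the cyclopropyl group and C3.

One level throughout, B3LYP-D3(BJ)/def2-SVP, gas phase, geometries and harmonic frequencies included; in this class two molecules meet at the saddle point; each barrier is taken from the separated molecules.

Zero-point energy is what a molecule's vibrations keep at absolute zero; a barrier takes in its change from starting point to saddle point.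

With zero-point energy the barrier of this step reads 4.3 kcal/mol, in electronic energy 2.4 kcal/mol: they differ by the correction, +1.9 kcal/mol.

In the 319 steps counted for this class the median correction is +1.6 kcal/mol, four in five from +1.2 kcal/mol to +1.9 kcal/mol; this step's correction lies at the upper end of that range.

On a further step of the class add 1.6 kcal/mol to the electronic barrier and keep a margin of 0.4 kcal/mol: that held in at least four of five counted steps.

Here: 2.4 kcal/mol plus 1.6 kcal/mol makes 4.0 kcal/mol, against 4.3 kcal/mol computed: 0.3 kcal/mol apart, inside the margin.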